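Start with the drawing, and look at what sits on the reacting atoms: `C[C:3]#[N+:2][N-:4]c1ccc(C#N)cc1.FC(F)(F)[N:5]=[CH2:7]>>C[C:3]1=[N:2][N:4](c2ccc(C#N)cc2)[CH2:7][N:5]1C(F)(F)F`. C3 carries a methyl group, and N4 carries a benzene ring that bears a cyano group. In the other molecule, N5 carries a trifluoromethyl group and C7 is a methylene end. The step drawn here, read from left to right, is a 1,3-dipolar cycloaddition of a nitrile imine to an imine. To keep the names straight, partner A is `C[C:3]#[N+:2][N-:4]c1ccc(C#N)cc1`, which bears N2, C3 and N4, and partner B is `[CH2:7]=[N:5]C(F)(F)F`, which bears N5 and C7.

What has to happen? Two bonds form, C3-N5 and N4-C7. The product on the right is a ring of five atoms. N5-C7 drops to a single bond, and C3-N2 is drawn triple on the left and double on the right. So here are your questions. Do the new bonds form in one pass, or one after the other? How far have they come at the saddle point? Which partner hands over electrons? And what does it cost to bend each partner into shape?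

Now the saddle point. The calculation finds a single imaginary frequency of 279i cm-1. The optimised structure has C3-N5 at 2.27 Å and N4-C7 at 2.20 Å at the transition state. For what comes next, the charges are IAO charges and the bond orders are of Wiberg's kind, in the IAO basis, at B3LYP-D3(BJ)/def2-SVP. The two forming bonds show a bond order of 0.21 for C3-N5 at the transition state and a bond order of 0.29 for N4-C7. On the other side of the ledger stand a bond order of 2.20 for C3-N2 and a bond order of 1.61 for N5-C7.

What about the path as a whole? The path has a single stage, and along the path N4-C7 and C3-N5 change together. Where does the saddle point lie between the two ends? On average the two forming bonds stand at 24% of their change in bond order at the transition state, and the transition state is early.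

Which partner gives electrons? Partner A has given up 0.14 e of charge at the transition state, and partner B has taken up 0.14 e of charge at the transition state. What about the frontier orbitals? The gap from the HOMO of partner B to the LUMO of partner A at B3LYP-D3(BJ)/def2-SVP, 6.9 eV, is larger than the gap from the HOMO of partner A to the LUMO of partner B at B3LYP-D3(BJ)/def2-SVP, 4.1 eV.

Now the energies: unless the sentence names something else, read every energy as electronic energy at ωB97M-V/def2-TZVP on geometries from B3LYP-D3(BJ)/def2-SVP in the gas phase and every barrier as measured from the separated molecules. What does the bending cost? The electronic distortion energy of partner B at B3LYP-D3(BJ)/def2-SVP in the gas phase, 4.7 kcal/mol, is smaller than that of partner A, 11.4 kcal/mol. Once bent, the two partners meet with an electronic interaction energy of -21.4 kcal/mol between the two distorted partners at the transition state at B3LYP-D3(BJ)/def2-SVP in the gas phase.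

How high is the barrier? The calculation gives a -2.4 kcal/mol barrier in electronic energy above the separated molecules at ωB97M-V/def2-TZVP//B3LYP-D3(BJ)/def2-SVP in the gas phase, beside a 6.6 kcal/mol barrier in electronic energy above the complex of the two partners at ωB97M-V/def2-TZVP//B3LYP-D3(BJ)/def2-SVP in the gas phase. The minus sign means that the saddle point lies below the separated molecules, which first bind to a complex 9.0 kcal/mol below them. And where does the step end? The computed step closes with a reaction energy that comes to -65.2 kcal/mol in electronic energy between the separate, relaxed molecules of the two sides at ωB97M-V/def2-TZVP//B3LYP-D3(BJ)/def2-SVP in the gas phase.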